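`FC[C:7](CF)=[O+:8][O-:5].C[OH:4]`

Two fluoromethyl groups sit on C7 of the first partner, and C7 carries a double bond to O8. O8 bears a positive formal charge and is joined to O5, which bears a negative formal charge, so the atoms C7, O8 and O5 form a chain with a charge on each of its two oxygens. The second partner has a methyl group on O4, and O4 also holds H4. The step as drawn is `FC[C:7](CF)=[O+:8][O-:5].C[OH:4]>>C[O:4][C:7](CF)(CF)[O:8][OH:5]`. The step drawn here, read from left to right, is a gas-phase addition of the O-H bond of a single water or alcohol molecule across a carbonyl oxide.

Reading across the arrow, C7-O4 forms, O5-H4 forms and O4-H4 breaks. C7-O8 drops to a single bond. On the right-hand side, C7 holds O4 with its methyl group, the two fluoromethyl groups and O8, and the former H4 stands on O5 at the tip of the chain.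

The level is B3LYP-D3(BJ)/def2-SVP in the gas phase and the energies are given in electronic energy, unless something else is named; a barrier is counted from the complex of the two partners. The bond orders are of Wiberg's kind, in the IAO basis.

The atoms to watch on the climb are O4, C7, O5 and H4, and the bonds to read are C7-O4, O5-H4 and O4-H4. In the calculation, 25% into the stretch of the path in which the bonds change, the electronic energy at B3LYP-D3(BJ)/def2-SVP in the gas phase stands at 5.0 kcal/mol above the complex of the two partners; C7-O4 is 2.09 Å long (bond order 0.25), O5-H4 is 1.58 Å long (0.20), O4-H4 is 1.03 Å long (0.67).

Where on the way does the transition state lie? The transition state lies at 36% of the stretch of the path in which the bonds change.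

How far have the bond changes come at that saddle point? Judged by how far the bond changes have come at the transition state, 27% on average (under 40% early, over 60% late), the transition state is early; the per cent of the stretch says where it lies on the way, which is another measure.

How high is the climb to that transition state? The calculation gives a barrier in electronic energy above the complex of the two partners at B3LYP-D3(BJ)/def2-SVP in the gas phase that comes to 5.5 kcal/mol. Beside it stands a barrier in electronic energy above the complex of the two partners at ωB97M-V/def2-TZVP//B3LYP-D3(BJ)/def2-SVP in the gas phase that comes to 6.0 kcal/mol.

Does the transfer of H4 run as two separate events, with O5-H4 and O4-H4 changing one after the other, or do the two bonds move in concert? Along the path O5-H4 and O4-H4 change together. O5-H4 and O4-H4 are about equally far along at the transition state.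

Where along the path does each of the three bonds reach the midpoint of its change? C7-O4 reaches half of its change at 45% of the stretch of the path in which the bonds change, O5-H4 reaches half of its change at 45% of that stretch, and O4-H4 reaches half of its change at 46% of that stretch.

Back to C7-O4, O5-H4 and O4-H4, this time on the descent from the transition state. The calculation finds that 99% into the stretch of the path in which the bonds change, the electronic energy at B3LYP-D3(BJ)/def2-SVP in the gas phase stands at 28.3 kcal/mol below the complex of the two partners; C7-O4 is 1.43 Å long (bond order 0.94), O5-H4 is 0.98 Å long (0.80), O4-H4 is 1.86 Å long (0.06). At 99% of that stretch the path is not yet at its end: the energy there lies 4.7 kcal/mol above the minimum at the product end of the path. The step as a whole comes out with a reaction energy of -33.0 kcal/mol in electronic energy between the minima at the two ends of the path at B3LYP-D3(BJ)/def2-SVP in the gas phase.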